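`FC(F)[C:9]#[N+:1][S-:7].C[C:3](C)=[CH:8]CC#N`

As drawn, C3 of `C[C:3](C)=[CH:8]CC#N` carries two methyl groups and C8 carries the cyanomethyl group, while the partner `FC(F)[C:9]#[N+:1][S-:7]` brings a difluoromethyl group on C9. The reaction `FC(F)[C:9]#[N+:1][S-:7].C[C:3](C)=[CH:8]CC#N>>C[C:3]1(C)[C:9](C(F)F)=[N:1][S:7][C@H:8]1CC#N` has two new bonds, C9-C3 and S7-C8. The second member keeps all of this and puts a 3-furyl group on C8 in place of the cyanomethyl group: `C[C:3](C)=[CH:8]c1ccoc1`. The change sits on an atom that gains a bond. What should it do?

The forecaster reasoned that the difluoromethyl group would make the nitrile sulfide the electron-poor partner. It reasoned that the barrier would then depend on how electron-rich and polarizable the alkene would be. A 3-furyl ring on C8 should spread the partial charge developing there and should raise the alkene's occupied orbital. A cyanomethyl group should offer no such conjugation and should slightly weaken the alkene as a partner. The forecaster expected the 3-furyl member to have the lower barrier and guessed a size for the gap.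

Energies are given in electronic energy at ωB97M-V/def2-TZVP//B3LYP-D3(BJ)/def2-SVP in the gas phase, unless something else is named, and a barrier is counted from the separated molecules. On direction: the blind forecast that the 3-furyl member would have the lower barrier does not hold: the barrier in electronic energy above the separated molecules at ωB97M-V/def2-TZVP//B3LYP-D3(BJ)/def2-SVP in the gas phase for the 3-furyl member, 9.2 kcal/mol, is higher than that for the cyanomethyl member, 8.1 kcal/mol. As for the size, the blind forecast of 2.0 kcal/mol for the gap by which the 3-furyl member would lie below the other, both barriers taken in electronic energy above the separated molecules at ωB97M-V/def2-TZVP//B3LYP-D3(BJ)/def2-SVP in the gas phase, came out 3.1 kcal/mol too large. In the calculation, the barrier in electronic energy above the separated molecules at ωB97M-V/def2-TZVP//B3LYP-D3(BJ)/def2-SVP in the gas phase of the 3-furyl member lies 1.1 kcal/mol above that of the cyanomethyl member.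

What has to be known next is how each transition state is built. The varied group stands on C8. The bond to question next is S7-C8. The charges are IAO charges and the bond orders are of Wiberg's kind, in the IAO basis, at B3LYP-D3(BJ)/def2-SVP. How far has it come? S7-C8 has covered 24% of the way to its product bond order at the transition state of the cyanomethyl member, and S7-C8 has covered 19% of the way to its product bond order at the transition state of the 3-furyl member. Where do these structures stand on the path? The transition state is early in both members.

The other end of that bond is S7, and a charge is the next thing to ask about. The charge on S7 at the transition state of the cyanomethyl member, 0.05 e, is more positive than that at the transition state of the 3-furyl member, 0.02 e. What of C9-C3 and the charges on the three carbons? The two members are about the same in the share of its change in bond order that C9-C3 has made, the charge on C9, the charge on C3 and the charge on C8, all at the transition state.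

Where does the step end? The reaction energy in electronic energy between the separate, relaxed molecules of the two sides at ωB97M-V/def2-TZVP//B3LYP-D3(BJ)/def2-SVP in the gas phase for the cyanomethyl member, -59.6 kcal/mol, and that for the 3-furyl member, -59.2 kcal/mol, are about the same.

One doubt remains: how much of the barrier hangs on the level used for the energies? The barrier in electronic energy above the separated molecules at B3LYP-D3(BJ)/def2-SVP in the gas phase for the cyanomethyl member, 1.9 kcal/mol, and that for the 3-furyl member, 1.4 kcal/mol, are about the same.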